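`CC(C)C[C:1](=[CH2:3])[CH2:2][N+:9](C)(C)[O-:6]`

C3-O6 and C2-N9 are the bonds at stake in `CC(C)C[C:1](=[CH2:3])[CH2:2][N+:9](C)(C)[O-:6]>>CC(C)C[C:1]([CH2:3][O:6][N:9](C)C)=[CH2:2]`. C3-O6 forms and C2-N9 breaks.

As drawn, from left to right, this step is a [2,3]-Meisenheimer rearrangement of an allylic amine oxide.

What is the starting molecule? The reactant `[CH2:3]=[C:1](CC(C)C)[CH2:2][N+:9](C)(C)[O-:6]` has its charges on two neighbouring atoms: N9 bears a formal positive charge and O6 a formal negative one. Besides O6, N9 carries two methyl groups and the methylene carbon C2.

What sits on the carbon chain? C2 is joined to C1, and C1 is joined by a double bond to C3, a terminal methylene carbon. C1 also carries an isobutyl group.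

Which atoms do the two reacting bonds link? O6 stands on N9, and its new partner C3 lies at the far end of the chain from C2.

What is new in the product? In `[CH2:2]=[C:1]([CH2:3][O:6][N:9](C)C)CC(C)C`, C3 bears O6 and C3-C1 drops to a single bond. C1-C2 rises to a double bond, which makes C2 the terminal methylene carbon. N9 and O6 are now formally neutral.

Electronic energies in the gas phase, barriers from the reactant at its lowest located minimum; both levels on geometries from B3LYP-D3(BJ)/def2-SVP. +1.7 kcal/mol: by so much this step's barrier moves from B3LYP-D3(BJ)/def2-SVP, 15.1 kcal/mol, to B3LYP-D3(BJ)/def2-TZVP, 16.8 kcal/mol. The median move among 91 steps of its class computed alike is +2.3 kcal/mol; eight of ten of those steps lie between +0.9 kcal/mol and +3.3 kcal/mol: this step lies inside that span. An estimate for a next step of the class computed alike: its barrier at B3LYP-D3(BJ)/def2-SVP and the class's median on top, 1.4 kcal/mol either way, for the barrier at B3LYP-D3(BJ)/def2-TZVP; eight of ten or more of the counted steps bear that out. By themselves this step's two barriers differ by 1.7 kcal/mol; the sum with the median is 17.4 kcal/mol, 0.6 kcal/mol the distance left: within the allowance. This step is itself among the 91 steps counted. This step's barrier is better taken from ωB97M-V/def2-TZVP, which on the same geometries gives 25.4 kcal/mol.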